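How high is the barrier of this step, and where do we count it from?

Let us start with the drawing: `c1cc([N+:5]#[C-:3])co1.Cl[c:11]1[n:7][n:9][c:8](Cl)[n:10][n:2]1>>Cl[C@:11]12[C:3](=[N:5]c3ccoc3)[C@:8](Cl)([N:9]=[N:7]1)[N:10]=[N:2]2`. C3 is the terminal carbon of the isocyanide, bound only to N5, and N5 carries the furan ring. In the ring of the other partner, a chlorine sits on C11 and another on C8. Each of these two carbons has two ring nitrogens next to it: N2 and N7 beside C11, N9 and N10 beside C8. The drawing asks for two new bonds, C3-C11 and C3-C8, so C3 ends up bound to both ring carbons. C3-N5 drops to a double bond. N2-N10 and N9-N7 each rise to a double bond, while C11-N2, C11-N7, N10-C8 and C8-N9 each drop to a single bond. As drawn, from left to right, this step is a [4+1] cycloaddition of an isocyanide to a 1,2,4,5-tetrazine.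

What would one expect before any calculation? The forecaster reasoned that the two chlorines should make the ring a strong acceptor for the lone pair on C3. The forecaster reasoned that the small chlorines should leave the approach of the slim isocyanide open. The forecaster also reasoned that two new carbon-carbon bonds and the change of the isocyanide triple bond to a double bond should outweigh what the ring gives up and the cost of the bicyclic frame, and it expected the step to run clearly downhill.

To put a number on the barrier we need a convention: the setting, unless another is named: electronic energy, ωB97M-V/def2-TZVP//B3LYP-D3(BJ)/def2-SVP, the gas phase, with a barrier measured from the separated molecules. The calculation gives a barrier of 14.5 kcal/mol above the separated molecules, in electronic energy at ωB97M-V/def2-TZVP//B3LYP-D3(BJ)/def2-SVP in the gas phase. The blind forecast of 12.0 kcal/mol for the barrier in electronic energy above the separated molecules at ωB97M-V/def2-TZVP//B3LYP-D3(BJ)/def2-SVP in the gas phase lies 2.5 kcal/mol under the calculated value.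

The same saddle point can be counted from the complex that the two partners form, and then we arrive at a barrier of 20.2 kcal/mol above the complex of the two partners, in electronic energy at ωB97M-V/def2-TZVP//B3LYP-D3(BJ)/def2-SVP in the gas phase. How far apart do the two zeros lie? Counted from the complex of the two partners the barrier in electronic energy at B3LYP-D3(BJ)/def2-SVP in the gas phase is 8.6 kcal/mol higher than counted from the separated molecules. One caution: in a basis of this size each partner borrows the other's basis functions once the two are close, which lowers the complex and the transition state by a few kcal/mol against the separated molecules (basis-set superposition).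

Now keep the geometries and change the method. On the geometries optimised at B3LYP-D3(BJ)/def2-SVP, the saddle point's and those of the minima on both sides, the barrier in electronic energy above the separated molecules in the gas phase comes to 10.0 kcal/mol at B3LYP-D3(BJ)/def2-SVP, 12.4 kcal/mol at ωB97X-D/def2-SVP, 16.0 kcal/mol at ωB97X-D/def2-TZVP and 14.5 kcal/mol at ωB97M-V/def2-TZVP. Two of these values can also be read as shifts. Set against B3LYP-D3(BJ)/def2-SVP, ωB97X-D/def2-SVP//B3LYP-D3(BJ)/def2-SVP raises the barrier, counted from the separated molecules, by 2.4 kcal/mol; both barriers are in electronic energy in the gas phase. Keeping the same reference, set against B3LYP-D3(BJ)/def2-SVP, ωB97X-D/def2-TZVP//B3LYP-D3(BJ)/def2-SVP raises the barrier, counted from the separated molecules, by 6.0 kcal/mol; both barriers are in electronic energy in the gas phase.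

The continuum solvents come last. For acetonitrile, going from the gas phase to a conductor-like polarizable continuum model of acetonitrile at B3LYP-D3(BJ)/def2-SVP, in electronic energy, moves the barrier, counted from the separated molecules, by 0.6 kcal/mol: the two values count as about the same. In the second acetonitrile treatment, going from the gas phase to the SMD (solvation model based on density) continuum model of acetonitrile at B3LYP-D3(BJ)/def2-SVP, in electronic energy, raises the barrier, counted from the separated molecules, by 1.5 kcal/mol. Toluene comes next: going from the gas phase to a conductor-like polarizable continuum model of toluene at B3LYP-D3(BJ)/def2-SVP, in electronic energy, moves the barrier, counted from the separated molecules, by 0.5 kcal/mol: the two values count as about the same. In the second toluene treatment, going from the gas phase to the SMD (solvation model based on density) continuum model of toluene at B3LYP-D3(BJ)/def2-SVP, in electronic energy, raises the barrier, counted from the separated molecules, by 1.7 kcal/mol.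

Where does the step lead? The step ends with a -0.1 kcal/mol reaction energy between the minima at the two ends of the path, in electronic energy at ωB97M-V/def2-TZVP//B3LYP-D3(BJ)/def2-SVP in the gas phase. Next comes a 1.6 kcal/mol reaction energy between the minima at the two ends of the path, in electronic energy at B3LYP-D3(BJ)/def2-SVP in the gas phase. The calculation also reaches a -5.9 kcal/mol reaction energy between the separate, relaxed molecules of the two sides, in electronic energy at ωB97M-V/def2-TZVP//B3LYP-D3(BJ)/def2-SVP in the gas phase. The blind forecast of -28.0 kcal/mol for the reaction energy in electronic energy between the separate, relaxed molecules of the two sides at ωB97M-V/def2-TZVP//B3LYP-D3(BJ)/def2-SVP in the gas phase lies 22.1 kcal/mol under the calculated value.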